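`CCC(=O)N1CC[C:5](=[O+:2][O-:1])[CH2:3]C1`

Notes to self: one saddle point, several barriers. The ring is six-membered and holds a nitrogen that carries a propanoyl group. The ring carbon C5 is the carbon of the carbonyl oxide. O2 is double-bonded to C5 and bears the positive formal charge, and O1, at the end of the chain, bears the negative one. C3, a ring methylene, is bonded to C5 and holds H3.

The step as drawn: `CCC(=O)N1CC[C:5](=[O+:2][O-:1])[CH2:3]C1>>CCC(=O)N1CC[C:5]([O:2][OH:1])=[CH:3]C1`. The step drawn here, read from left to right, is a 1,4-shift of a hydrogen from the syn alkyl group of a carbonyl oxide to its end oxygen. H3-O1 forms and H3-C3 breaks; C3-C5 rises to a double bond and C5-O2 drops to a single bond.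

What is open: how high is the saddle point between these two minima? Does one number describe it, whichever kind of energy gets quoted? How far does that number move with the level of theory, and with a continuum medium around the molecule?

The setting, unless another is named: electronic energy, ωB97M-V/def2-TZVP//B3LYP-D3(BJ)/def2-SVP, the gas phase, with a barrier measured from the minimum at the reactant end of the path. H3 crosses from C3 to O1 over a 14.5 kcal/mol barrier in electronic energy above the minimum at the reactant end of the path at ωB97M-V/def2-TZVP//B3LYP-D3(BJ)/def2-SVP in the gas phase.

Now the kinds of energy, one at a time, all for the same saddle point. With zero-point energy included, the path has an 11.8 kcal/mol barrier in electronic energy with zero-point energy above the minimum at the reactant end of the path at ωB97M-V/def2-TZVP//B3LYP-D3(BJ)/def2-SVP in the gas phase. The enthalpy of activation is the enthalpy of the saddle point minus that of the starting minimum, with zero-point and thermal energy counted in on both. In those terms the step has an 11.5 kcal/mol barrier in enthalpy above the minimum at the reactant end of the path at ωB97M-V/def2-TZVP//B3LYP-D3(BJ)/def2-SVP in the gas phase. The harmonic treatment of free energy gives a 12.3 kcal/mol barrier in free energy (harmonic, 1 atm) above the minimum at the reactant end of the path at ωB97M-V/def2-TZVP//B3LYP-D3(BJ)/def2-SVP in the gas phase. The treatment of low modes gives a 12.1 kcal/mol barrier in free energy (low modes after Grimme, 1 atm) above the minimum at the reactant end of the path at ωB97M-V/def2-TZVP//B3LYP-D3(BJ)/def2-SVP in the gas phase. Switching the standard state gives a 12.3 kcal/mol barrier in free energy (harmonic, 1 M) above the minimum at the reactant end of the path at ωB97M-V/def2-TZVP//B3LYP-D3(BJ)/def2-SVP in the gas phase. The low-mode treatment at that same standard state gives a 12.1 kcal/mol barrier in free energy (low modes after Grimme, 1 M) above the minimum at the reactant end of the path at ωB97M-V/def2-TZVP//B3LYP-D3(BJ)/def2-SVP in the gas phase.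

Next, the same geometries under other levels. On the geometries optimised at B3LYP-D3(BJ)/def2-SVP, the saddle point's and those of the minima on both sides, the barrier in electronic energy above the minimum at the reactant end of the path in the gas phase comes to 15.2 kcal/mol at B3LYP-D3(BJ)/def2-SVP, 17.6 kcal/mol at B3LYP/6-31G(d), 16.8 kcal/mol at B3LYP-D3(BJ)/def2-TZVP, 16.5 kcal/mol at ωB97X-D/def2-TZVP and 14.5 kcal/mol at ωB97M-V/def2-TZVP. Each level also has its shift against the geometry's own level. Going from B3LYP-D3(BJ)/def2-SVP to B3LYP/6-31G(d)//B3LYP-D3(BJ)/def2-SVP, in electronic energy in the gas phase, raises the barrier, counted from the minimum at the reactant end of the path, by 2.4 kcal/mol. In the same way, going from B3LYP-D3(BJ)/def2-SVP to B3LYP-D3(BJ)/def2-TZVP//B3LYP-D3(BJ)/def2-SVP, in electronic energy in the gas phase, raises the barrier, counted from the minimum at the reactant end of the path, by 1.6 kcal/mol. Likewise, going from B3LYP-D3(BJ)/def2-SVP to ωB97X-D/def2-TZVP//B3LYP-D3(BJ)/def2-SVP, in electronic energy in the gas phase, raises the barrier, counted from the minimum at the reactant end of the path, by 1.3 kcal/mol.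

Last come the continuum media. At B3LYP-D3(BJ)/def2-SVP, in electronic energy, a conductor-like polarizable continuum model of acetonitrile in place of the gas phase raises the barrier, counted from the minimum at the reactant end of the path, by 3.3 kcal/mol. In the same way, at B3LYP-D3(BJ)/def2-SVP, in electronic energy, the SMD (solvation model based on density) continuum model of acetonitrile in place of the gas phase raises the barrier, counted from the minimum at the reactant end of the path, by 2.9 kcal/mol. For the other medium, at B3LYP-D3(BJ)/def2-SVP, in electronic energy, a conductor-like polarizable continuum model of toluene in place of the gas phase raises the barrier, counted from the minimum at the reactant end of the path, by 1.7 kcal/mol. Likewise, at B3LYP-D3(BJ)/def2-SVP, in electronic energy, the SMD (solvation model based on density) continuum model of toluene in place of the gas phase raises the barrier, counted from the minimum at the reactant end of the path, by 1.2 kcal/mol.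

And where does the step lead? The path ends at `CCC(=O)N1CC=C(OO)CC1`. The calculation finds a reaction energy of -18.6 kcal/mol in electronic energy between the minima at the two ends of the path at B3LYP-D3(BJ)/def2-SVP in the gas phase. The step shows a reaction energy of -21.3 kcal/mol in electronic energy between the minima at the two ends of the path at ωB97M-V/def2-TZVP//B3LYP-D3(BJ)/def2-SVP in the gas phase.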